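A: The forecaster could see the structures, the bonds that change, the level, the medium and what was asked. It saw no number of the calculation. The reaction as drawn is `c12c(cnc[n:6]1)cc(c(c2)OCCc1ccc2c(cccc2)n1)OC.C[CH2:2][Br:7]>>c1c2c(cnc[n+:6]2[CH2:2]C)cc(OC)c1OCCc1ccc2ccccc2n1.[Br-:7]`.

B: What kind of step is that?

A: In kind, the step is an SN2 attack on an alkyl halide by the ring nitrogen of a pyridine-type ring.

B: What stands on the drawing around the reacting atoms?

A: N6 sits in a six-membered ring with a second ring nitrogen, and that ring is fused to a benzene ring bearing a methoxy group and a second ether group. C2 is the methylene carbon of the bromoethane and carries Br7. N6-C2 forms and C2-Br7 breaks. Both reactants are neutral; the products are a ring cation and bromide.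

B: How did the forecaster reason from there?

A: The forecaster reasoned that two neutral partners becoming a cation and an anion should separate charge, and that this should cost energy. It thought N6 would be a poorer nucleophile than the nitrogen of a simple pyridine, since the second ring nitrogen should withdraw density.

B: Would the substituents offset that?

A: It thought the alkoxy groups would return only part of that density. It expected the hydrogen on the neighbouring ring position and the methyl group on C2 to hinder the attack, and it expected bromide to help as a good leaving group.

B: And the shape at the saddle point?

A: The forecaster expected a strongly stretched C2-Br7 and a fairly short N6-C2.

B: What did the calculation do with those structures?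

A: The energies and geometries are those of the neural network potential OrbMol v2. Values are gas-phase free energy (low modes after Grimme, 1 atm and 298 K), measured from the partners' complex, where nothing else is named.

B: How high is the step, then?

A: The calculation finds a 34.0 kcal/mol barrier. The blind guess of 31.0 kcal/mol for the barrier lies 3.0 kcal/mol under the calculated value. One starting conformer lies behind the barrier.

B: How do the reacting atoms stand at the transition state?

A: They form an angle N6-C2-Br7 of 165° in the transition structure. GFN2-xTB supplied the Wiberg bond orders and the charges.

B: What are the bond orders of the two changing bonds there?

A: The saddle point shows a bond order of 0.37 for N6-C2 at the saddle point, beside a bond order of 0.50 for C2-Br7.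

B: Take N6-C2 now.

A: The computed structures give N6-C2 of length 1.48 Å in the path's last minimum, and N6-C2 at 1.96 Å at the saddle. The forecast of 2.02 Å for N6-C2 is 0.06 Å longer than the calculated value.

B: And C2-Br7?

A: On the reactant side stands C2-Br7 at 1.96 Å at the start of the path, and the saddle point has C2-Br7 measuring 2.54 Å at the transition state. The guess of 2.55 Å for C2-Br7 is 0.01 Å longer than the calculated value. The potential was trained to match ωB97M-V/def2-TZVPD.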